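Two new bonds have to be made in `COC(=O)[c:2]1c(=O)o[cH:7][cH:5][cH:4]1.Cl[CH:8]=[CH2:6]>>COC(=O)[C@@:2]12C(=O)O[C@@H:7]([CH:5]=[CH:4]1)[C@H:8](Cl)[CH2:6]2`: C2-C6 and C7-C8, and no bond is drawn as broken. C6, the methylene end of the alkene, is to join C2, the ring carbon that carries the ester group. C8, the alkene carbon that bears the chlorine, is to join C7, the ring carbon bound to the ring oxygen. C6-C8 drops to a single bond, as do C2-C4 and C5-C7, and C4-C5 rises to a double bond. The step drawn here, read from left to right, is a Diels-Alder reaction of a 2-pyrone with an alkene.

The saddle point and the minima on both sides were optimised at B3LYP-D3(BJ)/def2-SVP, and every other level discussed here is a single point on those geometries. How high is the barrier at the level that located the saddle point? How far does the number differ at each of the other levels, and what becomes of the reaction energy?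

The setting, unless another is named: electronic energy, B3LYP-D3(BJ)/def2-SVP, the gas phase; a barrier is measured from the separated molecules. The first single point changes the basis set and keeps the rest of the name, and going from B3LYP-D3(BJ)/def2-SVP to B3LYP-D3(BJ)/def2-TZVP//B3LYP-D3(BJ)/def2-SVP, in electronic energy in the gas phase, raises the barrier, counted from the separated molecules, by 4.3 kcal/mol. The second single point brings another basis set again, and going from B3LYP-D3(BJ)/def2-SVP to B3LYP/6-31G(d)//B3LYP-D3(BJ)/def2-SVP, in electronic energy in the gas phase, raises the barrier, counted from the separated molecules, by 10.8 kcal/mol (this shift includes the effect of dropping the dispersion correction). The third keeps the basis set of the geometry's level and changes the functional, and going from B3LYP-D3(BJ)/def2-SVP to PBE0-D3(BJ)/def2-SVP//B3LYP-D3(BJ)/def2-SVP, in electronic energy in the gas phase, lowers the barrier, counted from the separated molecules, by 2.7 kcal/mol. The fourth changes functional and basis set at once, and going from B3LYP-D3(BJ)/def2-SVP to M06-2X/6-311+G(d,p)//B3LYP-D3(BJ)/def2-SVP, in electronic energy in the gas phase, raises the barrier, counted from the separated molecules, by 1.6 kcal/mol.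

Now the barriers themselves, in the same sequence. The optimised saddle point carries a barrier of 17.8 kcal/mol above the separated molecules, in electronic energy at B3LYP-D3(BJ)/def2-SVP in the gas phase. The first single point gives a barrier of 22.1 kcal/mol above the separated molecules, in electronic energy at B3LYP-D3(BJ)/def2-TZVP//B3LYP-D3(BJ)/def2-SVP in the gas phase. The second gives a barrier of 28.6 kcal/mol above the separated molecules, in electronic energy at B3LYP/6-31G(d)//B3LYP-D3(BJ)/def2-SVP in the gas phase. From the third comes a barrier of 15.1 kcal/mol above the separated molecules, in electronic energy at PBE0-D3(BJ)/def2-SVP//B3LYP-D3(BJ)/def2-SVP in the gas phase. The fourth yields a barrier of 19.4 kcal/mol above the separated molecules, in electronic energy at M06-2X/6-311+G(d,p)//B3LYP-D3(BJ)/def2-SVP in the gas phase.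

The minima on both sides also give the energy of the whole step. For the level of the optimisation, the calculation has a reaction energy of -26.0 kcal/mol between the separate, relaxed molecules of the two sides, in electronic energy at B3LYP-D3(BJ)/def2-SVP in the gas phase. The first two single points come next, with a reaction energy of -19.6 kcal/mol between the separate, relaxed molecules of the two sides, in electronic energy at B3LYP-D3(BJ)/def2-TZVP//B3LYP-D3(BJ)/def2-SVP in the gas phase and then a reaction energy of -16.6 kcal/mol between the separate, relaxed molecules of the two sides, in electronic energy at B3LYP/6-31G(d)//B3LYP-D3(BJ)/def2-SVP in the gas phase. The remaining two give a reaction energy of -35.8 kcal/mol between the separate, relaxed molecules of the two sides, in electronic energy at PBE0-D3(BJ)/def2-SVP//B3LYP-D3(BJ)/def2-SVP in the gas phase and a reaction energy of -31.3 kcal/mol between the separate, relaxed molecules of the two sides, in electronic energy at M06-2X/6-311+G(d,p)//B3LYP-D3(BJ)/def2-SVP in the gas phase.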